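The question is how high the barrier of the step `C[C:3]#[N:9].[H]/N=[C:5](\N)[N:6](C)N>>[H]/N=[C:5](N)/[C:3](C)=[N:9]\[N:6](C)N` lies and what its transition state looks like.

The forecaster could see the structures, the bonds that change, the level and the medium, and it saw no number of the calculation. Partner A is `[H]/N=[C:5](\N)[N:6](C)N`, which bears C5 and N6, and partner B is `C[C:3]#[N:9]`, which bears C3 and N9. In the drawing of partner A, C5 carries an imino nitrogen, an amino nitrogen and N6, while N6 carries a methyl group and an amino group. In partner B, C3 carries a methyl group and is triply bonded to N9. Two bonds form, C5-C3 and N6-N9, and N6-C5 breaks. C3-N9 is drawn triple on the left and double on the right. The reacting atoms C5, C3, N9 and N6 form a ring of four atoms at the transition state.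

The forecaster reasoned that additions of a single bond across a triple bond were costly. It expected poor orbital overlap in the four-membered arrangement. It reasoned that N6 would be a poor leaving group because its departure would destroy the delocalization around C5. The forecaster judged that the amino group on N6 and the methyl group on C3 would not make up for that loss. The forecaster concluded that these costs would set the barrier. It expected C5-C3 to be only partly formed at the transition state, since carbon-carbon bond formation at a nitrile carbon should trail the other changes. It expected N6-C5 to be clearly stretched but unbroken, since the nitrogen should keep contact while N6-N9 forms. The forecaster reasoned that bond making and bond breaking would be balanced, and it concluded that the transition state would be central.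

Now for the calculation. Barriers are counted from the separated molecules; unless something else is named they are given in electronic energy, in the gas phase, at B3LYP-D3(BJ)/def2-SVP. The saddle point has a single imaginary frequency of 394i cm-1. One evaluation of the climb yields a 92.8 kcal/mol barrier in electronic energy above the separated molecules at M06-2X/def2-TZVP//B3LYP-D3(BJ)/def2-SVP in the gas phase. A further evaluation yields an 89.9 kcal/mol barrier in electronic energy above the separated molecules at ωB97M-V/def2-TZVP//B3LYP-D3(BJ)/def2-SVP in the gas phase. The reference value for this step is a 78.7 kcal/mol barrier in electronic energy above the separated molecules at B3LYP-D3(BJ)/def2-SVP in the gas phase. The blind forecast of 45.0 kcal/mol for the barrier in electronic energy above the separated molecules at B3LYP-D3(BJ)/def2-SVP in the gas phase lies 33.7 kcal/mol under the calculated value.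

For the deformation of the two molecules, the electronic distortion energy of partner A at B3LYP-D3(BJ)/def2-SVP in the gas phase, 47.0 kcal/mol, is larger than that of partner B, 22.3 kcal/mol. Between them the calculation places an electronic interaction energy of 9.5 kcal/mol between the two distorted partners at the transition state at B3LYP-D3(BJ)/def2-SVP in the gas phase. As for the frontier orbitals, the gap from the HOMO of partner B to the LUMO of partner A at B3LYP-D3(BJ)/def2-SVP, 10.0 eV, is larger than the gap from the HOMO of partner A to the LUMO of partner B at B3LYP-D3(BJ)/def2-SVP, 6.9 eV.

The new carbon-carbon bond comes next, with C5-C3 at 1.70 Å at the transition state, on its way to C5-C3 at 1.52 Å at the product end of the path. The blind forecast of 2.02 Å for C5-C3 at the transition state is 0.32 Å longer than the calculated value. The breaking bond starts from N6-C5 at 1.38 Å at the reactant end of the path and stands at N6-C5 at 1.59 Å at the transition state. The forecast of 1.82 Å for N6-C5 is 0.23 Å longer than the calculated value. The new nitrogen-nitrogen bond has N6-N9 at 2.12 Å, on its way to N6-N9 at 1.42 Å at the product end of the path.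

How far has each bond come? Bond orders are Wiberg bond orders in the IAO basis and charges are IAO charges. C5-C3 stands at 66% of its change in bond order at the transition state, N6-N9 stands at 38% of its change in bond order and N6-C5 stands at 31% of its change in bond order. The forecast that C5-C3 would trail the other changes does not hold: by this measure it leads both N6-N9 and N6-C5. The three forming and breaking bonds have made 45% of their change in bond order on average. Along the path the bonds change in one stage. The blind forecast that the transition state would be central holds: this is a central transition state.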